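`COC(=O)[C@]1(SC)C[C@@H:1]2[CH:9]=[N:7][C@@:8]1(C)[N:2]=[N:4]2>>COC(=O)[C@]1(SC)C[CH:1]=[CH:9][N:7]=[C:8]1C.[N:4]#[N:2]`

`CC[C@@]1(C(=O)OC)C[C@@H:1]2[CH:9]=[N:7][C@@:8]1(C)[N:2]=[N:4]2>>CC[C@@]1(C(=O)OC)C[CH:1]=[CH:9][N:7]=[C:8]1C.[N:4]#[N:2]`

Each of the two reactions drawn here, read from left to right, is a retro-Diels-Alder loss of dinitrogen from the bridged adduct of an azine and an alkene or allene.

The methylthio member and the ethyl member share one reacting core. Each starting molecule is a bicycle with three bridges of two atoms each. The bridgeheads are C1, which carries a hydrogen, and C8, which carries a methyl group. One bridge runs from C8 through N2 and N4 to C1, with a double bond between the two nitrogen atoms. Another runs from C8 through N7 and C9 to C1, with a double bond between C9 and N7. The remaining bridge runs from C1 through a methylene carbon to a quaternary carbon bonded to C8.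

In both members, C8-N2 and N4-C1 break, and no bond forms between atoms that were apart. N2-N4 rises to a triple bond. In the ring that remains, C8-N7 rises to a double bond, C1-C9 rises to a double bond, and C9-N7 drops to a single bond.

The one group that is changed stands on the quaternary carbon: a methylthio group, joined through sulfur, in the methylthio member, and an ethyl group in the ethyl member. That carbon also bears a methyl ester group in both members, and it neither gains nor loses a bond as drawn. It stands next to C8, an atom that loses its bond to N2, and the methylene carbon separates it from C1.

Each member gives two products: dinitrogen and a monocyclic molecule whose six-membered ring holds one nitrogen atom and still carries the changed group, the ester group and the methyl group.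

No lower barrier is named where the two lie within 1.0 kcal/mol; every barrier below is an electronic energy at B3LYP-D3(BJ)/def2-SVP; a barrier means, for both members, the height above the reactant at its lowest located minimum; one set of geometries, from the gas phase, serves both media.

For the methylthio member the barrier in the gas phase is 6.1 kcal/mol, for the ethyl member it is 7.3 kcal/mol; between the two lies a gap of 1.2 kcal/mol, the methylthio member being the lower.

The methylthio member's barrier stands at 8.2 kcal/mol and the ethyl member's at 8.9 kcal/mol in a conductor-like polarizable continuum model of acetonitrile: the two lie 0.7 kcal/mol apart, too close to call.

The barriers move by +2.1 kcal/mol for the methylthio member and by +1.6 kcal/mol for the ethyl member between the gas phase and the conductor-like model of acetonitrile; the gap, the ethyl member's barrier less the methylthio member's, goes from +1.2 kcal/mol to +0.7 kcal/mol: a move of 0.5 kcal/mol.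

Across 416 counted pairs of 385 reactions in this class, a gap moves by 0.1 kcal/mol in the median where a barrier moves by 1.7 kcal/mol (sizes alone), and by 0.3 kcal/mol or less in eight pairs of ten; where the gap is called in the gas phase, in 71 pairs, the order holds in the conductor-like model of acetonitrile in 44, turns in none and is too close to call in 27; this pair is one of those counted.

Should a further pair of this class come up, the gap in the conductor-like model of acetonitrile is usually found within 0.3 kcal/mol of the gap in the gas phase; a single barrier is another matter: its median move, 1.7 kcal/mol, is at least twice the gap's, 0.1 kcal/mol; how true the continuum model is lies outside these numbers.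

This pair's own move of the gap, 0.5 kcal/mol, lies beyond the 0.3 kcal/mol that covers eight cases of ten; the order of the two is called in the gas phase and too close to call in the conductor-like model of acetonitrile.

How often such an estimate holds was counted on some computed cases of the class; for further cases it may hold less often.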